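Which bonds have to be made, and which broken, in `CCC(=O)/[CH:1]=[CH:5]/[CH:9]=[CH:2]\[CH:6]=[CH2:4]>>CCC(=O)[C@@H:1]1[CH2:4][CH:6]=[CH:2][CH:9]=[CH:5]1`? As drawn, from left to right, this step is a 6 pi electrocyclic ring closure.

Take the bonds in turn, and you find exactly one to make: C4-C1 forms, a new single bond between the two ends of the chain. Is there anything you have to break? No bond breaks outright; every other change is a change of order. C5-C1 drops to a single bond, C2-C9 drops to a single bond, and C4-C6 drops to a single bond. In the same step, C9-C5 rises to a double bond and C6-C2 rises to a double bond.

What are you looking at on the left? The reactant is an open-chain conjugated triene, six carbons long, and the chain runs C1, C5, C9, C2, C6, C4. Its three double bonds are C1-C5, C2-C9 and C4-C6.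

What sits at the ends of that chain? C4 is a methylene end, with two hydrogens and no other group. C1 bears one hydrogen and a propanoyl group, attached through its carbonyl carbon, and that carbonyl carbon carries an ethyl group. The four inner carbons, C5, C9, C2 and C6, each carry one hydrogen and no substituent. The double bond C2-C9 is drawn cis, with C5 and C6 on the same side of it. The double bond C1-C5 is drawn trans, with the propanoyl group and C9 on opposite sides.

And on the right? The product is a cyclohexadiene, a six-membered carbon ring closed by the new bond. C1 is now a ring carbon bearing the propanoyl group and one hydrogen, drawn as a single configuration, and C4 is now a ring methylene. The ketone appears unchanged on both sides.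

In this class one molecule passes through the saddle point; level, geometries and harmonic frequencies: B3LYP-D3(BJ)/def2-SVP; an ideal gas, 298.15 K, 1 atm; barriers count from the reactant at its lowest located minimum. Added here are the changes in zero-point energy and thermal enthalpy and the entropy term, which is minus the temperature times the change in entropy. A correction of +0.6 kcal/mol leads from 28.6 kcal/mol in electronic energy to 29.2 kcal/mol in free energy. The entropy term alone comes to +1.5 kcal/mol: a single molecule keeps its translation and nearly all its rotation on the way to the saddle point. 173 reactions counted for the class: a median correction of +0.8 kcal/mol, four in five between 0.0 kcal/mol and +1.3 kcal/mol; here it lies inside that range. What to try on a further reaction of the class: add 0.8 kcal/mol, allow a margin of 0.8 kcal/mol; at least four cases in five stayed inside that. Here: 29.4 kcal/mol by the sum, 29.2 kcal/mol by the calculation: 0.2 kcal/mol apart, inside the margin.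

How often such an estimate holds was counted on some computed cases of the class; for further cases it may hold less often.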